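`COC(=O)[C:2](C#N)=[N+:6]=[N-:4].CS[CH:3]=[CH2:7]`

Take the bonds C2-C3 and N4-C7, and beside them C2-N6, C3-C7 and N6-N4, as you read this reaction: `COC(=O)[C:2](C#N)=[N+:6]=[N-:4].CS[CH:3]=[CH2:7]>>COC(=O)[C@@:2]1(C#N)[N:6]=[N:4][CH2:7][C@H:3]1SC`. As drawn, from left to right, this step is a 1,3-dipolar cycloaddition of a diazo compound to an alkene.

Let us go through it atom by atom. What is the left-hand molecule? It is the diazo compound. Its carbon end, C2, carries two groups, a methyl ester group and a cyano group, and it is double-bonded to N6. N6 carries the formal positive charge and is double-bonded in turn to the terminal nitrogen N4, which carries the formal negative charge. You therefore have a chain of three atoms, C2, N6 and N4, with the ester and cyano groups directly on its carbon end.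

And the right-hand molecule? It is methyl vinyl sulfide. Its carbon-carbon double bond runs between C3 and C7. C3 bears a methylthio group, attached through sulfur, and one hydrogen. C7 is a methylene end with two hydrogens and no other group.

Which atoms meet? Read the labels in the product. C2 joins C3 and N4 joins C7, so two new bonds form and a ring closes. What becomes of the bonds already there? C2-N6 drops to a single bond. C3-C7 drops to a single bond. N6-N4 is drawn as a double bond on both sides of the arrow. No bond breaks in the drawing: every atom stays attached to its old neighbours.

What do you have at the end? You have a ring of five atoms, running C2, N6, N4, C7, C3 and back to C2, with a nitrogen-nitrogen double bond inside it and no formal charges left. C2 is now a quaternary carbon bearing the ester group, the cyano group, N6 and C3. C3 bears the methylthio group, one hydrogen, C2 and C7, so the ester, cyano and methylthio groups stand on neighbouring ring atoms. C7 is a ring methylene group between N4 and C3. Both C2 and C3 are stereocentres as drawn.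

At the saddle point of this step the reacting atoms C2, N6, N4, C7 and C3 form a ring of five atoms, with the ester carbonyl group s-cis to the C2-N6 bond.

A bond's progress is the share made of its change in Wiberg bond order from end to end of the path; the energies, electronic, in the gas phase, at B3LYP-D3(BJ)/def2-SVP, count from the complex of the two partners. 23.6 kcal/mol up to the saddle point, -11.2 kcal/mol from end to end of the path. The saddle point has C2-C3 at 2.36 Å (bond order 0.29) and N4-C7 at 1.98 Å (bond order 0.49). On the mean the two forming bonds have come 40% of their way at the saddle point; the 657 steps of its class computed alike show a median of 34%, eight of ten between 27% and 39%: this step lies at the upper edge of that span, within a point of its end. These steps split at their median reaction energy, -23.3 kcal/mol: the more downhill half has its saddle points at a median of 32%, the other half at 37%: in this class the bonds have come less far at the saddle points of the more downhill steps; this step is of the less downhill half. Three classes computed alike, in the order of their median reaction energies, each with that median and with the median of how far the bonds have come at its saddle points: an intramolecular Diels-Alder reaction, 166 steps: -36.3 kcal/mol, 35%; this step's class, 657 steps: -23.3 kcal/mol, 34%; a [1,5]-sigmatropic shift of a silyl group around a cyclopentadiene ring, 152 steps: +1.4 kcal/mol, 51%. A next step of this step's class has 7 points to allow for around the class's median: eight of ten or more of its steps keep within that; less far the more downhill that next step is. For steps of this kind the more reliable ωB97M-V/def2-TZVP puts the reaction energy about 8 kcal/mol lower than B3LYP-D3(BJ)/def2-SVP does, which would make it about -19 kcal/mol for this step. ωB97M-V/def2-TZVP also gives this step a barrier of 28.0 kcal/mol. At ωB97M-V/def2-TZVP the median reaction energy for this step's class would be about -31 kcal/mol in place of -23.3 kcal/mol.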